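`C1CC1[N+:9](=[CH2:6])[O-:7].C[N:3]=[CH2:1]`

Note to self, read the drawing first. N9 of the dipole carries a cyclopropyl group, N3 of the partner imine carries a methyl group, and the carbon ends C6 and C1 each carry two hydrogens, as in `C1CC1[N+:9](=[CH2:6])[O-:7].C[N:3]=[CH2:1]>>C[N:3]1[O:7][N:9](C2CC2)[CH2:6][CH2:1]1`. The step drawn here, read from left to right, is a 1,3-dipolar cycloaddition of a nitrone to an imine. This way round is one of two ways in which these two partners could add; calculation alone does not settle which way such partners take in an experiment. The left molecule is the nitrone: N9 has a formal plus charge, a double bond to C6 and a single bond to O7, which has the formal minus charge. The right molecule is the imine, with a double bond between C1 and N3 and no formal charges. C6-C1 forms between the two methylene ends. O7-N3 forms between the nitrone oxygen and the imine nitrogen. C6-N9 drops to a single bond, and C1-N3 drops to a single bond. The product is an uncharged five-membered ring, running N3, O7, N9, C6, C1. The transition state is exo. The structures are the gas-phase ones throughout, and a solvent model is laid on them in single-point calculations; barriers are told in electronic energy, at B3LYP-D3(BJ)/def2-SVP; barriers are heights above the separated molecules. The barrier of this step is 12.5 kcal/mol in the gas phase, 13.8 kcal/mol in a conductor-like polarizable continuum model of toluene; that makes a shift of +1.3 kcal/mol. In the class as counted, 63 steps, the shift of the barrier has +1.9 kcal/mol as its median and +1.2 kcal/mol to +2.5 kcal/mol as the span of eight in ten; this step does not belong to those counted and lies within that span; like most steps that carry a note of their own, this step was left out of the count. If a further step of this class is in question, to get the barrier in the conductor-like model of toluene, add 1.9 kcal/mol to the one in the gas phase; the margin on that is 0.7 kcal/mol (so far does the span reach from its median); the margin takes up the spread of the shift: how near a continuum model comes to a real solvent is another matter. With this step's own numbers the rule reads 12.5 kcal/mol plus 1.9 kcal/mol, or 14.4 kcal/mol; computed in the conductor-like model of toluene, the barrier is 13.8 kcal/mol, and that leaves 0.6 kcal/mol, inside the margin; the barrier in the gas phase, left as it is, lies 1.3 kcal/mol from the value computed in the conductor-like model of toluene.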